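Groups first, straight off the drawing of `O=[C:4]1[CH2:1][C:3](Br)=[C:6](C(F)(F)F)[CH2:5][O:2]1>>O=[C:4]=[O:2].FC(F)(F)[C:6]([C:3](Br)=[CH2:1])=[CH2:5]`. C3 carries the bromine and C6 carries the trifluoromethyl group, and these two carbons share the double bond of the ring. C1 is a plain methylene carbon bonded to C3, and C5 is a plain methylene carbon bonded to C6. C4 is the carbonyl carbon, bonded to C1 on one side and to the ring oxygen O2 on the other, and O2 links on to C5. The reactant is a six-membered ring with a cyclic ester in it, and it is the only reactant: one molecule goes in, two come out. Now the changes, for my later self. C1-C4 breaks and C5-O2 breaks, which opens the ring at two places and frees C4 with both its oxygens as carbon dioxide, where O2-C4 rises to a double bond. On the carbon side, C1-C3 rises to a double bond, C6-C5 rises to a double bond and C3-C6 drops to a single bond, which leaves an open-chain diene with methylene ends at C1 and C5.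

For this reaction's class there is a card (the numbers of one class's reactions, counted together), made from 45 reactions that we computed ourselves; as drawn, each is a retro-hetero-Diels-Alder loss of carbon dioxide from a 3,6-dihydro-2-pyranone to a diene; all of them start from a 3,6-dihydro-2-pyranone with groups at positions 4 and 5, neither of them an aryl or hetaryl group; each holds 9 to 12 non-hydrogen atoms in all. A barrier counts from the minimum at the reactant end of the path; all energies are electronic, at ωB97M-V/def2-TZVP//B3LYP-D3(BJ)/def2-SVP in the gas phase. The barriers on the card centre on a median of 45.3 kcal/mol and, for eight of ten, stay between 36.4 kcal/mol and 50.5 kcal/mol. As an estimate for a member left out, the median of the others has a mean absolute error of 3.3 kcal/mol; for 58% of the members it lies within two kcal/mol. The other members' median gives this reaction 45.4 kcal/mol. The barrier that the calculation finds for this reaction is 45.3 kcal/mol. Held against the range that eight in ten of the card's barriers fill, this barrier lies inside it. The estimate is 0.1 kcal/mol too high; this miss is smaller than the card's mean error, 3.3 kcal/mol. At the saddle point, for C1-C4 the card's middle eight tenths run from 1.69 Å to 1.80 Å, the card's estimate is 1.75 Å, the calculated length 1.81 Å; for C5-O2 the card's middle eight tenths run from 2.14 Å to 2.22 Å, the card's estimate is 2.19 Å, the calculated length 2.14 Å.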